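In `O=[N+]([O-])c1cccc([C:4]#[CH:8])c1.C[B:2](C)[Cl:6]>>C[B:2](C)/[CH:8]=[C:4](/c1cccc([N+](=O)[O-])c1)[Cl:6]`, the bonds to be made are C8-B2 and C4-Cl6, and the bond to be broken is B2-Cl6. As drawn, from left to right, this step is a haloboration of an alkyne, boron and the halogen adding to one side over four centres. Read from the left, the alkyne is terminal: C8 carries a hydrogen, and C4 carries a benzene ring with a nitro group in the meta position. The boron atom B2 carries two methyl groups and Cl6. On the right, B2 still carries its two methyl groups, now with C8 as third neighbour, and Cl6 stands on C4 beside the aryl ring. The hydrogen stays on C8, and the nitro group is drawn unchanged. The triple bond C8-C4 of the alkyne is drawn as a double bond in the product, and B2 and Cl6 stand on the same side of it. Two molecules go in, one comes out, and every atom of both is kept. The saddle point that joins these two sides and the minima on both sides were optimised at B3LYP-D3(BJ)/def2-SVP. Three questions are open. How much energy does the passage over this saddle point cost? How much energy separates the two sides? And how far do these two numbers differ when the same structures are taken to other levels? What follows is electronic energy at B3LYP-D3(BJ)/def2-SVP in the gas phase, with each barrier counted from the separated molecules, wherever nothing else is named. For the passage over the saddle point, the calculation arrives at a barrier of 13.2 kcal/mol at B3LYP-D3(BJ)/def2-SVP in the gas phase, in electronic energy, above the separated molecules. Across the whole step comes a -15.0 kcal/mol reaction energy at B3LYP-D3(BJ)/def2-SVP in the gas phase, in electronic energy, between the separate, relaxed molecules of the two sides. Four other levels remain, each a single point on the structures just named. The first of the four returns a barrier of 19.2 kcal/mol at B3LYP/6-31G(d)//B3LYP-D3(BJ)/def2-SVP in the gas phase, in electronic energy, above the separated molecules. For the whole step it returns a -8.7 kcal/mol reaction energy at B3LYP/6-31G(d)//B3LYP-D3(BJ)/def2-SVP in the gas phase, in electronic energy, between the separate, relaxed molecules of the two sides. From B3LYP-D3(BJ)/def2-SVP to B3LYP/6-31G(d)//B3LYP-D3(BJ)/def2-SVP the barrier, counted from the separated molecules, rises by 6.0 kcal/mol; both barriers are in electronic energy in the gas phase. The second of the four returns a barrier of 20.5 kcal/mol at B3LYP/def2-SVP//B3LYP-D3(BJ)/def2-SVP in the gas phase, in electronic energy, above the separated molecules. Its value for the whole step is a -8.3 kcal/mol reaction energy at B3LYP/def2-SVP//B3LYP-D3(BJ)/def2-SVP in the gas phase, in electronic energy, between the separate, relaxed molecules of the two sides. From B3LYP-D3(BJ)/def2-SVP to B3LYP/def2-SVP//B3LYP-D3(BJ)/def2-SVP the barrier, counted from the separated molecules, rises by 7.3 kcal/mol; both barriers are in electronic energy in the gas phase. The third returns a barrier of 10.8 kcal/mol at PBE0-D3(BJ)/def2-SVP//B3LYP-D3(BJ)/def2-SVP in the gas phase, in electronic energy, above the separated molecules. For the whole step it returns a -18.2 kcal/mol reaction energy at PBE0-D3(BJ)/def2-SVP//B3LYP-D3(BJ)/def2-SVP in the gas phase, in electronic energy, between the separate, relaxed molecules of the two sides. From B3LYP-D3(BJ)/def2-SVP to PBE0-D3(BJ)/def2-SVP//B3LYP-D3(BJ)/def2-SVP the barrier, counted from the separated molecules, falls by 2.4 kcal/mol; both barriers are in electronic energy in the gas phase. The fourth returns a barrier of 13.1 kcal/mol at PBE0-D3(BJ)/def2-TZVP//B3LYP-D3(BJ)/def2-SVP in the gas phase, in electronic energy, above the separated molecules. Its value for the whole step is a -16.0 kcal/mol reaction energy at PBE0-D3(BJ)/def2-TZVP//B3LYP-D3(BJ)/def2-SVP in the gas phase, in electronic energy, between the separate, relaxed molecules of the two sides. From B3LYP-D3(BJ)/def2-SVP to PBE0-D3(BJ)/def2-TZVP//B3LYP-D3(BJ)/def2-SVP the barrier, counted from the separated molecules, moves by 0.1 kcal/mol: the two values count as about the same; both barriers are in electronic energy in the gas phase.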